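I start with what is drawn: `COC[n:1]1[n:6][c:5](C)[o:9][c:7]1=O`. The ring has five atoms: N1, N6, C5, O9 and C7. C7 carries a carbonyl oxygen, C5 carries a methyl group, and N1 carries the methoxymethyl group. The other member, `C[Si](C)(C)C[n:1]1[n:6][c:5](C)[o:9][c:7]1=O`, has the (trimethylsilyl)methyl group on N1. Nothing else differs. Now the step as drawn: `COC[n:1]1[n:6][c:5](C)[o:9][c:7]1=O>>COC[N-:1][N+:6]#[C:5]C.O=[C:7]=[O:9]`. C5-O9 breaks and N1-C7 breaks. C7 and O9 leave as carbon dioxide. N1, N6 and C5 remain as a chain. The change sits directly on N1, an atom that loses a bond. In both members a methylene stands on N1, and that methylene bears the oxygen or the silicon.

What would a forecaster make of that from the structures alone? The forecaster reasoned that density would collect on N1 as N1-C7 stretched. It reasoned that anything stabilizing that density should lower the barrier. The forecaster thought the oxygen of the methoxymethyl group would draw density away through the bonds. It also thought the adjacent carbon-oxygen bond could accept some density from N1. The forecaster assumed silicon would push density toward N1, against the charge N1 would have to carry. It judged that the reactants would show a muted difference, and that the effect would appear at the transition state. It reasoned that the charge would spread along N1, N6 and C5, and that this would keep the influence of the group in bounds. The forecaster expected the methoxymethyl member to have the lower barrier by a gap it put a figure on.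

Energies are given in electronic energy at ωB97M-V/def2-TZVP//B3LYP-D3(BJ)/def2-SVP in the gas phase, unless something else is named, and a barrier is counted from the reactant at its lowest located minimum. The blind forecast that the methoxymethyl member would have the lower barrier holds: the barrier in electronic energy above the reactant at its lowest located minimum at ωB97M-V/def2-TZVP//B3LYP-D3(BJ)/def2-SVP in the gas phase for the methoxymethyl member, 57.5 kcal/mol, is lower than that for the (trimethylsilyl)methyl member, 60.7 kcal/mol. As to the size, the blind forecast of 1.5 kcal/mol for the gap by which the methoxymethyl member would lie below the other, both barriers taken in electronic energy above the reactant at its lowest located minimum at ωB97M-V/def2-TZVP//B3LYP-D3(BJ)/def2-SVP in the gas phase, came out 1.7 kcal/mol too small, which counts as a hit. I carry one difference into the transition states: the barrier in electronic energy above the reactant at its lowest located minimum at ωB97M-V/def2-TZVP//B3LYP-D3(BJ)/def2-SVP in the gas phase of the methoxymethyl member lies 3.2 kcal/mol below that of the (trimethylsilyl)methyl member.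

Now I look at those transition states. Bond orders are Wiberg bond orders in the IAO basis, at B3LYP-D3(BJ)/def2-SVP. N1 carries the change. The bond I ask about is N1-C7, and I pair it with C5-O9, the other bond that breaks. C5-O9 is further along than N1-C7 at the transition state of the methoxymethyl member. I put that question to the silicon group too: at the transition state of the (trimethylsilyl)methyl member, C5-O9 is further along than N1-C7. Next, the progress of the breaking bonds side by side: the two members are about the same in the mean share of their change in bond order that the two breaking bonds have made, the share of its change in bond order that C5-O9 has made, the share of its change in bond order that N1-C7 has made and the synchronicity, all at the transition state. On the position along the path, the transition state is late in both members. Where does each step end? The reaction energy in electronic energy between the separate, relaxed molecules of the two sides at ωB97M-V/def2-TZVP//B3LYP-D3(BJ)/def2-SVP in the gas phase for the methoxymethyl member, 52.7 kcal/mol, is lower than that for the (trimethylsilyl)methyl member, 54.5 kcal/mol. One final check, at the level that made the geometries: the barrier in electronic energy above the reactant at its lowest located minimum at B3LYP-D3(BJ)/def2-SVP in the gas phase for the methoxymethyl member, 52.7 kcal/mol, is lower than that for the (trimethylsilyl)methyl member, 55.0 kcal/mol.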